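Step to keep straight, as drawn: `CC[CH:7]=[N+:9]=[N-:8].CCS(=O)(=O)[C:3]#[N:6]>>CCS(=O)(=O)[C:3]1=[N:6][N:8]=[N:9][C@@H:7]1CC`.

C7 carries an ethyl group and one hydrogen, and it is double-bonded to N9, with the formal plus on N9 and the formal minus on the end nitrogen, N8. C3 carries the ethylsulfonyl group, attached through sulfur, and its triple bond runs to N6.

The step drawn here, read from left to right, is a 1,3-dipolar cycloaddition of a diazo compound to a nitrile.

On the left stand two separate molecules: `CC[CH:7]=[N+:9]=[N-:8]` is the diazo compound, and `CCS(=O)(=O)[C:3]#[N:6]` is the nitrile. On the right stands one molecule, `CC[C@H:7]1[N:9]=[N:8][N:6]=[C:3]1S(=O)(=O)CC`, with a ring of five atoms, three nitrogens and two carbons, in the sequence C3, N6, N8, N9, C7. Two bonds form: C7-C3 joins the diazo carbon to the nitrile carbon, and N8-N6 joins the end nitrogen of the diazo unit to the nitrile nitrogen. No drawn bond breaks. C7-N9 drops to a single bond, and C3-N6 drops to a double bond. The product is drawn with no formal charge on any atom. C7 has four different neighbours in the product, namely N9, C3, the ethyl group and hydrogen, and the drawing fixes its configuration.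

By reaction energy is meant the difference between the separate, relaxed molecules of the two sides; both levels are run on one set of geometries, from B3LYP-D3(BJ)/def2-SVP; the comparison is of electronic energies in the gas phase. This step's reaction energy reads -28.8 kcal/mol at B3LYP-D3(BJ)/def2-SVP and -29.2 kcal/mol at ωB97M-V/def2-TZVP: the reaction energy shifts by -0.4 kcal/mol. Over 63 counted steps of this class, shifts run from -4.2 kcal/mol to -0.4 kcal/mol in eight cases of ten, with a median of -2.8 kcal/mol; among those counted, this step lies at the upper end of that span. With a further step of this class in hand, take 2.8 kcal/mol off the value at B3LYP-D3(BJ)/def2-SVP, and the result estimates that step's reaction energy at ωB97M-V/def2-TZVP, usually to within 2.4 kcal/mol, as far as that span reaches from the median; the margin tells how well the one level can stand in for the other in this class, not how accurate either is. For this step the rule yields -28.8 kcal/mol less 2.8 kcal/mol, that is -31.6 kcal/mol; the calculation at ωB97M-V/def2-TZVP has -29.2 kcal/mol; the two values lie 2.4 kcal/mol apart, inside the margin.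

How often such an estimate holds was counted on some computed cases of the class; for further cases it may hold less often.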